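Which bonds change when this nitrile sulfide meets this alkyne, and what barrier does the calculation give for the step? In the reaction as drawn, `Clc1ccc([C:3]#[N+:5][S-:6])cc1.C[C:1]#[CH:4]>>C[c:1]1[c:3](-c2ccc(Cl)cc2)[n:5][s:6][cH:4]1`, a phenyl ring with a chlorine para to its point of attachment sits on C3, a methyl group sits on C1, and C4 carries a hydrogen.

As drawn, from left to right, this step is a 1,3-dipolar cycloaddition of a nitrile sulfide to an alkyne.

The nitrile sulfide is `Clc1ccc([C:3]#[N+:5][S-:6])cc1`, and its reacting atoms form the chain C3, N5, S6. C3 is triple-bonded to N5, which carries the formal positive charge, and N5 is singly bonded to S6, which carries the formal negative charge. C3 bears no hydrogen: besides its triple bond, its one other bond goes to the phenyl ring. The chlorine stands on the ring carbon opposite that attachment, and it is bonded to no reacting atom.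

The alkyne is `C[C:1]#[CH:4]`, where C1 and C4 are joined by a triple bond. Its two ends bear different groups, the methyl group on C1 and the terminal hydrogen on C4, so the drawn product records one of two possible orientations.

In that orientation, the carbon with the methyl group joins the carbon with the aryl group: C3-C1 forms. The carbon with the hydrogen joins sulfur: S6-C4 forms. C3-N5 and C1-C4 are triple bonds in the reactants; both are ring bonds in the product, and neither stays triple. The nitrogen-sulfur link stays in place, and the formal charges on N5 and S6 are gone. What is new in the product, `C[c:1]1[cH:4][s:6][n:5][c:3]1-c1ccc(Cl)cc1`, is a five-membered ring of three carbons, one nitrogen and one sulfur, with the aryl group on C3, the methyl group on C1 and the hydrogen on C4.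

In this class two molecules meet at the saddle point; level, geometries and harmonic frequencies: B3LYP-D3(BJ)/def2-SVP; ideal gases, 298.15 K, 1 atm each; barriers count from the separated molecules.

The Gibbs free energy of activation is the electronic barrier plus the changes in zero-point energy and thermal enthalpy, plus the entropy term, which is minus the temperature times the change in entropy.

A correction of +11.3 kcal/mol leads from 9.9 kcal/mol in electronic energy to 21.2 kcal/mol in free energy.

The entropy term alone comes to +10.9 kcal/mol: at the saddle point two molecules move as one unit, and free motion has turned into vibration.

Four in five of 337 counted reactions of the class show a correction from +10.6 kcal/mol to +13.8 kcal/mol, median +12.0 kcal/mol; here it lies inside that range.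

Adding 12.0 kcal/mol to the electronic barrier of each of these reactions gave the one in free energy to within 1.8 kcal/mol in at least four cases in five: the margin to keep.

Here: 9.9 kcal/mol plus 12.0 kcal/mol makes 21.9 kcal/mol, against 21.2 kcal/mol computed: 0.7 kcal/mol apart, inside the margin.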